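Question: for the rearrangement `C#[C:5][C@@H:2](C[OH:9])[CH:1]=[O:6]>>C#[C:5][C@H:1]([OH:6])[C@H:2]1C[O:9]1`, how high is the barrier at each of the levels applied to the optimised geometries, and how does each level differ from the geometry's own?

Answer. Begin with the reactant `C#[C:5][C@@H:2](C[OH:9])[CH:1]=[O:6]` as drawn. C2 is a stereocentre with three carbon neighbours: the aldehyde carbon C1, the alkyne carbon C5 and a methylene group. That methylene group carries the hydroxyl oxygen O9, which holds H9. C1 is double-bonded to O6. In the product `C#[C:5][C@H:1]([OH:6])[C@H:2]1C[O:9]1` the ethynyl group stands on C1, O6 holds the former H9 as a hydroxyl group, and C2, the methylene carbon and O9 make up a three-membered ring, an epoxide.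

Comparing the two drawings gives the list of changes. C1-C5 forms and C2-C5 breaks, so the ethynyl group moves from C2 to the neighbouring carbon. O9-C2 forms, which closes the epoxide. O9-H9 breaks and O6-H9 forms, so the proton passes from one oxygen to the other. C1-O6 drops to a single bond. At the saddle point the reacting atoms form a ring of six atoms.

The saddle point and the minima on both sides of it were optimised at B3LYP-D3(BJ)/def2-SVP; the other levels are single points on those geometries. What does a step that shifts a carbon group, closes an epoxide and transfers a proton cost, and what does each level say? On the convention, energies are given in electronic energy at B3LYP-D3(BJ)/def2-SVP in the gas phase, unless something else is named, and a barrier is counted from the minimum at the reactant end of the path.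

For the barrier itself, on the geometries optimised at B3LYP-D3(BJ)/def2-SVP, the saddle point's and those of the minima on both sides, the barrier in electronic energy above the minimum at the reactant end of the path in the gas phase comes to 77.9 kcal/mol at B3LYP-D3(BJ)/def2-SVP, 77.9 kcal/mol at B3LYP/def2-SVP, 81.1 kcal/mol at M06-2X/def2-TZVP and 79.9 kcal/mol at ωB97M-V/def2-TZVP.

What of the energy between the two ends of the path? The geometry's own level yields a reaction energy in electronic energy between the minima at the two ends of the path at B3LYP-D3(BJ)/def2-SVP in the gas phase that comes to 25.1 kcal/mol. With the dispersion term left out, the result is a reaction energy in electronic energy between the minima at the two ends of the path at B3LYP/def2-SVP//B3LYP-D3(BJ)/def2-SVP in the gas phase that comes to 24.5 kcal/mol. The third level in the series gives a reaction energy in electronic energy between the minima at the two ends of the path at M06-2X/def2-TZVP//B3LYP-D3(BJ)/def2-SVP in the gas phase that comes to 20.0 kcal/mol. The fourth gives a reaction energy in electronic energy between the minima at the two ends of the path at ωB97M-V/def2-TZVP//B3LYP-D3(BJ)/def2-SVP in the gas phase that comes to 22.2 kcal/mol.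

Now the shifts in the barrier, in the same order of levels. As for dispersion, at B3LYP-D3(BJ)/def2-SVP, in electronic energy, the D3(BJ) dispersion term moves the barrier, counted from the minimum at the reactant end of the path, by 0.1 kcal/mol, which counts as about the same. Next, set against B3LYP-D3(BJ)/def2-SVP, M06-2X/def2-TZVP//B3LYP-D3(BJ)/def2-SVP raises the barrier, counted from the minimum at the reactant end of the path, by 3.3 kcal/mol, both in electronic energy in the gas phase. Finally, set against B3LYP-D3(BJ)/def2-SVP, ωB97M-V/def2-TZVP//B3LYP-D3(BJ)/def2-SVP raises the barrier, counted from the minimum at the reactant end of the path, by 2.1 kcal/mol, both in electronic energy in the gas phase.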